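Student: What does it take to run `COC(=O)c1ccc([C@@H:8]2[CH:7]=[CH:11][CH2:6][CH:1]=[CH:2]2)cc1>>COC(=O)c1ccc(-[c:8]2[cH:7][cH:11][cH:6][cH:1][cH:2]2)cc1.[H][H]`, and what does the top of that climb look like?

Tutor: On seeing the structures, the forecaster thought that H6 and H8 would leave opposite ends of the ring in one synchronous motion. As drawn, from left to right, this step is a loss of dihydrogen from a cyclohexa-1,4-diene to an arene.

Let us read the drawing slowly, atom by atom. The reactant holds a six-membered ring with two double bonds. C8 bears H8 and an aryl group that carries an ester group. Opposite it stands C6, which bears H6 and one further hydrogen. C8 is joined to C7 and C2, and C6 is joined to C11 and C1. The drawn double bonds are C7-C11 and C1-C2. The bonds H8-C8 and C6-H6 break, H8-H6 forms, and the ring ends as an arene.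

Now to what one would expect with no computer at hand. It reasoned that no biradical would be involved. The forecaster reasoned that two carbon-hydrogen bonds, which it mistook for strong ones although both are doubly allylic and weak for their kind, would have to stretch before the new bond and the arene could pay anything back. It reasoned that the aryl group on C8 should ease the climb slightly through conjugation with the forming ring. The ester on that aryl group should add a little to this effect. The forecaster concluded that the barrier should sit a little under that of the parent diene. The forecaster reasoned that the step should release energy and that entropy should favour the products. The transition state should therefore lie central between the two ends. It expected a balance there of partly broken and partly formed bonds. The two carbon-hydrogen bonds should be clearly stretched at that point. H8-H6 should be clearly forming and still short of the finished bond.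

Keep those expectations in mind while we go through the results, one question at a time. A word on the energies comes first: what follows is free energy (low modes after Grimme, 1 M) at ωB97M-V/def2-TZVP on geometries from B3LYP-D3(BJ)/def2-SVP in the gas phase wherever nothing else is named, with each barrier counted from the minimum at the reactant end of the path. The path has a single stage. Over the whole step the calculation has a -10.8 kcal/mol reaction energy in free energy (low modes after Grimme, 1 M) between the minima at the two ends of the path at ωB97M-V/def2-TZVP//B3LYP-D3(BJ)/def2-SVP in the gas phase. For the climb you asked about, the calculation gives a 44.3 kcal/mol barrier in free energy (low modes after Grimme, 1 M) above the minimum at the reactant end of the path at ωB97M-V/def2-TZVP//B3LYP-D3(BJ)/def2-SVP in the gas phase. The blind forecast of 42.0 kcal/mol for the barrier in free energy (low modes after Grimme, 1 M) above the minimum at the reactant end of the path at ωB97M-V/def2-TZVP//B3LYP-D3(BJ)/def2-SVP in the gas phase lies 2.3 kcal/mol under the calculated value.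

Now to the bonds themselves. The two bonds that must break begin with H8-C8 at 1.11 Å at the reactant end of the path and C6-H6 at 1.11 Å. Look next at the bond between the leaving hydrogens, where the optimised structure has H8-H6 at 1.05 Å at the transition state. The forecast of 1.03 Å for H8-H6 is 0.02 Å shorter than the calculated value and counts as a hit. The finished molecule of dihydrogen ends with H8-H6 at 0.76 Å at the product end of the path. On the breaking side the computed structure has H8-C8 at 1.50 Å at the transition state. The forecast of 1.45 Å for H8-C8 is 0.05 Å shorter than the calculated value and counts as a hit. Its partner across the ring comes with C6-H6 at 1.46 Å. C6-H6 at the transition state, 1.46 Å, is shorter than H8-C8, 1.50 Å.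

How far has each bond come? One more convention helps here: bond orders are Wiberg bond orders in the IAO basis and charges are IAO charges, at B3LYP-D3(BJ)/def2-SVP. The three bonds that form or break appear as H8-H6 with a bond order of 0.40 at the transition state, H8-C8 with a bond order of 0.46 and C6-H6 with a bond order of 0.49. The bond order of H8-C8 at the transition state, 0.46, and that of C6-H6, 0.49, are about the same. Around the ring the computed structure has C8-C7 with a bond order of 1.15 at the transition state, C8-C2 with a bond order of 1.16 and C11-C6 with a bond order of 1.17. The same ring also holds C6-C1 with a bond order of 1.17, C7-C11 with a bond order of 1.73 and C1-C2 with a bond order of 1.73.

Charges give a second view of the same atoms. The hydrogens on their way out begin with H8 with a charge of 0.13 e at the reactant end of the path and H6 with a charge of 0.14 e. At the top of the climb they carry H8 with a charge of 0.03 e at the transition state and H6 with a charge of 0.04 e. The carbons they leave begin with C8 with a charge of -0.11 e at the reactant end of the path and C6 with a charge of -0.25 e. At the top of the climb these two carry C8 with a charge of -0.02 e at the transition state and C6 with a charge of -0.16 e.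

Now the share of each change that has been made. H8-H6 has made 40% of its change in bond order. On the carbon side, H8-C8 has made 50% of its change in bond order, and C6-H6 has made 47% of its change in bond order. H8-C8 and C6-H6 are about equally far along at the transition state. Along the path H8-C8 and C6-H6 change together. The three forming and breaking bonds have made 46% of their change in bond order on average at the transition state. The blind forecast that the transition state would be central holds: the saddle point is central.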